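In `C[O:8][C:9]#N.O[C:3](O)=[NH:4]>>C[O:8][C:3](O)(O)[NH:4][C:9]#N` you have two bonds to make, C9-N4 and O8-C3, and one to break, O8-C9. In this step, as in every member of its class, a carbon-nitrogen bond forms, a carbon-oxygen bond forms, a carbon-oxygen bond breaks and a carbon-nitrogen double bond becomes a single bond; the members are steps that start from two molecules, all from a public data set and recomputed here. The sorting looks at the changing bonds and at which of them share an atom, at nothing beyond in the molecules; the members hold up to 10 non-hydrogen atoms. What are the two molecules? The one with O8 and C9 is methyl cyanate, `C[O:8][C:9]#N`: a methyl group on O8, O8 singly bonded to C9, and C9 triply bonded to a nitrogen that carries nothing else. The other, `O[C:3](O)=[NH:4]`, has C3 at its centre, and C3 bears two hydroxyl groups and a double bond to N4, while N4 carries one hydrogen. Which atoms trade partners? O8 leaves C9 and goes to C3, with its methyl group on it, and C9 goes to N4 in exchange. C3-N4 drops to a single bond. What shape do the reacting atoms take at the saddle point? C9, N4, C3 and O8 form a ring of four atoms there. And what is new in the product, `C[O:8][C:3](O)(O)[NH:4][C:9]#N`? C3 now bears four single bonds, to O8, to N4 and to the two hydroxyl groups, and N4 bears the cyano group and its one hydrogen. Gas phase, electronic energies, barriers from the separated molecules; the geometries come from B3LYP-D3(BJ)/def2-SVP. At B3LYP-D3(BJ)/def2-SVP this step's barrier is 38.2 kcal/mol, at ωB97M-V/def2-TZVP 44.1 kcal/mol: a move by +5.9 kcal/mol. Of its class 70 steps are computed alike: for them that move has a median of +4.3 kcal/mol, and eight of ten lie between +2.3 kcal/mol and +7.9 kcal/mol: this step lies inside that span. In eight of ten or more of these steps the class's median, added to the barrier at B3LYP-D3(BJ)/def2-SVP, gave the barrier at ωB97M-V/def2-TZVP to within 3.6 kcal/mol: on a next step of the class computed alike allow for that much. Left as it stands, this step's 38.2 kcal/mol at B3LYP-D3(BJ)/def2-SVP lies 5.9 kcal/mol from its barrier at ωB97M-V/def2-TZVP; the class's median added gives a sum of 42.5 kcal/mol, 1.6 kcal/mol away: within the allowance. This step belongs to the 70 steps counted.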